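The forecaster had before it the two drawn structures, the list of bonds that change, and the method; it had no geometry of the saddle point and no energy. The reactant is `O=[CH:6][CH2:9][C@H:5]1C[NH:2]1`, a three-membered ring that holds N2 and C5, with a methylene carbon C9 on C5 and a formyl carbon C6 on C9. The product is `O=[CH:6][NH:2]C[CH:5]=[CH2:9]`, an open chain. Set side by side, the two drawings show that C6-N2 forms, that C6-C9 breaks and that C5-N2 breaks, while C9-C5 rises to a double bond. N2 carries its hydrogen in both drawings. The four reacting atoms C6, C9, C5 and N2 form a ring of four atoms at the transition state.

The forecaster reasoned that a four-centre shift of a formyl carbon should be costly, because that carbon would be shared between its old and its new partner with poor overlap. It thought that several features would soften the cost. In the forecaster's view the ring bond to nitrogen should be weak and cheap to stretch. The forecaster argued that the lone pair on nitrogen would attack the formyl carbon as a nucleophile, and that the step should release much energy. It expected the barrier to remain high all the same. The forecaster judged that a tight cyclic arrangement with all three bond changes partly made should give a central transition state. It expected the ring bond to be stretched beyond a normal single bond yet still present. The forecaster reasoned that the new bond to nitrogen would be the longer of the two, since nitrogen would still be held by its ring carbon and the formyl carbon by its methylene neighbour.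

Geometry comes before energy. In the calculation the ring bond shows a C5-N2 distance of 1.48 Å in the reactant as the data set optimised it, and the bond that holds the formyl group shows a C6-C9 distance of 1.51 Å. The saddle point has C6-N2 at 1.64 Å and C6-C9 at 1.79 Å and C5-N2 at 1.85 Å at the transition state. For the new bond the calculation gives a C6-N2 distance of 1.37 Å in the product as the data set optimised it. The saddle point carries a single imaginary frequency of 600i cm-1.

How far each bond has changed needs a definition: the charges are IAO charges and the bond orders are of Wiberg's kind, in the IAO basis, at B3LYP-D3(BJ)/def2-SVP on the data set's geometries. The calculation gives a bond order of 0.72 for C6-N2 at the transition state and a bond order of 0.54 for C5-N2. On the two breaking bonds, the bond order of C5-N2 at the transition state, 0.54, is smaller than that of C6-C9, 0.64. As shares of the change, C6-N2 stands at 58% of its change in bond order at the transition state, and C6-C9 stands at 36% of its change in bond order. For the ring bond, C5-N2 stands at 46% of its change in bond order. Over the set, the three forming and breaking bonds have made 47% of their change in bond order on average. The bond between the two carbons of the new alkene has a bond order of 1.21 for C9-C5. On nitrogen the calculation gives a charge of -0.42 e on N2 in the reactant as the data set optimised it and then a charge of -0.32 e on N2 at the transition state.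

For the energies a convention is needed: energies are given in enthalpy at B97-D3/def2-mSVP in the gas phase, unless something else is named, and a barrier is counted from the reactant as the data set optimised it. The energies at B97-D3/def2-mSVP are those of the data set of Grambow, Pattanaik and Green; the set checked that the motion of the imaginary mode fits the bonds that change and reports no path followed down from the saddle point; bond orders, charges and any energy named at B3LYP-D3(BJ)/def2-SVP are ours, on the data set's geometries. The calculation gives a barrier of 40.9 kcal/mol in enthalpy at B97-D3/def2-mSVP in the gas phase (above the reactant as the data set optimised it). Between the two sides it gives a reaction energy of -24.6 kcal/mol in enthalpy at B97-D3/def2-mSVP in the gas phase (between the two sides as the data set optimised them). For the back reaction it gives a reverse barrier of 65.5 kcal/mol in enthalpy at B97-D3/def2-mSVP in the gas phase (above the product as the data set optimised it).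

The verdicts can now be taken item by item. On the height of the step, the blind forecast of 48.0 kcal/mol for the barrier in enthalpy at B97-D3/def2-mSVP in the gas phase (above the reactant as the data set optimised it) came out 7.1 kcal/mol too high. On the position of the saddle point, the blind forecast that the transition state would be central holds: this is a central transition state. On the ring bond, the blind forecast of 1.95 Å for C5-N2 at the transition state came out 0.10 Å too long, which counts as a hit. On the new bond to nitrogen, the forecast of 2.05 Å for C6-N2 came out 0.41 Å too long.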